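`C[C@@H:6](C1CCCC1)[C:4](=O)[CH:7]=[N+:1]=[N-:8]`

Two carbon atoms flank the carbonyl carbon C4 in `C[C@@H:6](C1CCCC1)[C:4](=O)[CH:7]=[N+:1]=[N-:8]>>C[C@@H:6](C1CCCC1)[CH:7]=[C:4]=O.[N:1]#[N:8]`, and both of them take part in the reaction. C4 itself carries a doubly bound oxygen atom. On one side of it stands C6, a saturated carbon that bears a methyl group, a cyclopentyl group and one hydrogen. The cyclopentyl ring is joined to C6 through one of its ring carbons. On the other side of C4 stands C7, which bears one hydrogen and the diazo group. In that group, N1 is bound to C7 and N8 is the terminal atom of the chain; N1 carries the positive formal charge and N8 the negative one. In the reaction, C7-N1 breaks, and N1 departs with N8 as a molecule of dinitrogen, in which N1 and N8 share a triple bond. In the same step, C6-C4 breaks and C6-C7 forms, moving C6 from C4 to C7. The C4-C7 bond rises to a double bond, giving a ketene in which C4 now bears C7 and the oxygen atom, and C7 bears C6 and one hydrogen.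

47 reactions that we have computed ourselves make up a card (a summary in numbers, counted over reactions of one class) of this reaction's class: each is, as drawn, a Wolff rearrangement; they all start from a diazoketone whose carbonyl carbon is bound to a CH2 group or a saturated CH group. A barrier counts from the minimum at the reactant end of the path; all energies are electronic, at ωB97M-V/def2-TZVP//B3LYP-D3(BJ)/def2-SVP in the gas phase. From 32.7 kcal/mol to 37.0 kcal/mol run the middle eight tenths of the card's barriers; the median of all is 33.9 kcal/mol. The card checks itself: one member is left out and estimated by the median of the rest, and so each in turn; the mean miss is 1.4 kcal/mol, and for 81% of the members the estimate comes within two kcal/mol. The card's estimate for this reaction, made without it, comes to 33.9 kcal/mol. This reaction's own calculation finds a barrier of 33.7 kcal/mol. This barrier lies inside the span in which eight of ten of the card's barriers lie. The estimate came out 0.2 kcal/mol too high, a miss smaller than the card's mean error of 1.4 kcal/mol. At the saddle point, the card has C6-C7 between 2.21 Å and 2.28 Å in eight of ten reactions and estimates 2.24 Å; calculated: 2.24 Å; the card has C6-C4 between 1.59 Å and 1.66 Å in eight of ten reactions and estimates 1.61 Å; calculated: 1.61 Å; the card has C7-N1 between 2.09 Å and 2.22 Å in eight of ten reactions and estimates 2.16 Å; calculated: 2.09 Å.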